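`CC(=O)O[C:1]1=[CH:8]CCC[C@@H:3]1[N:7]=[N+:5]=[N-:6]`

The drawing puts an acetoxy group on C1 and an azide group on the neighbouring C3: `CC(=O)O[C:1]1=[CH:8]CCC[C@@H:3]1[N:7]=[N+:5]=[N-:6]>>CC(=O)O[C:1]1=[CH:3]CCC[C@H:8]1[N:6]=[N+:5]=[N-:7]`.

As drawn, from left to right, this step is a [3,3]-sigmatropic shift of an allylic azide (Winstein rearrangement). The two sides of this step are mirror images of one molecule, which a drawing without stereo marks does not show: the step is degenerate.

Both molecules are built on a six-membered carbon ring, completed by three methylene groups. In the left structure, C1 carries the ester oxygen and is double-bonded to C8, which bears one hydrogen and a ring methylene group. C3, bonded to C1 on its other side, bears one hydrogen, a ring methylene group and the azide group through N7. Within that group, N7 is the nitrogen on carbon, N5 is the central nitrogen with the formal positive charge, and N6 is the terminal nitrogen with the formal negative charge. The N7-C3 bond breaks and N6-C8 forms. C1-C8 drops to a single bond, and C3-C1 rises to a double bond. In the right structure, the azide group stands on C8 through N6, and N7 is the terminal nitrogen with the formal negative charge.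

One level serves throughout, B3LYP-D3(BJ)/def2-SVP, and the energies are electronic; each barrier stands above the reactant at its lowest located minimum; a solvent model enters by single points alone, on the geometries optimised in the gas phase. In the gas phase this step's barrier is 26.4 kcal/mol; in a conductor-like polarizable continuum model of toluene it is 25.1 kcal/mol, a shift of -1.3 kcal/mol with the change of medium. With 140 steps of this class counted, a median shift of -0.9 kcal/mol is found, and a span of -1.4 kcal/mol to -0.4 kcal/mol for eight of ten; this step does not belong to those counted and lies within that span; like most steps that carry a note of their own, this step was left out of the count. Turning to a further step of this class, its barrier in the gas phase less 0.9 kcal/mol stands for the one in the conductor-like model of toluene; the margin on that is 0.5 kcal/mol, the span's greatest distance from the median; the margin is on the shift alone, not on how true the continuum model is; more than half of the median shift is margin here (0.5 kcal/mol of 0.9 kcal/mol): the direction carries to a further step, the size much less so. Taking this step as the case, 26.4 kcal/mol less 0.9 kcal/mol is 25.5 kcal/mol, and the calculation in the conductor-like model of toluene has 25.1 kcal/mol, and that leaves 0.4 kcal/mol, inside the margin; had nothing been taken off, 1.3 kcal/mol would lie between the two.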